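`C[N+:6](=[CH2:4])[CH2-:1].C[C:8]#[C:3]Br`

Two carbon-carbon bonds have to be made in this step: C4-C8 forms and C1-C3 forms. The partners are `C[N+:6](=[CH2:4])[CH2-:1]`, in which N6 carries a formal positive charge and a methyl group and stands between the methylene carbon C4 and the formally negative carbon C1, and `C[C:8]#[C:3]Br`, in which C8 bears a methyl group and C3 bears bromine. As drawn, C4-N6 drops to a single bond, and the triple bond C8-C3 is drawn double in the product. The product `C[N:6]1[CH2:4][C:8](C)=[C:3](Br)[CH2:1]1` is a five-membered ring that holds N6 and the four labelled carbons. At the transition state the reacting atoms form a ring of five atoms.

For a step that joins two separate molecules into one, a single saddle point can be described by several barriers, all of them legitimate. How high is the bare climb? What does each thermal term contribute, and in which direction? How much depends on the handling of the low modes and on the standard state?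

A convention is needed at this point: energies are given in electronic energy at ωB97M-V/def2-TZVP//B3LYP-D3(BJ)/def2-SVP in the gas phase, unless something else is named, and a barrier is counted from the separated molecules. For the approach of the two molecules the calculation finds a 0.6 kcal/mol barrier in electronic energy above the separated molecules at ωB97M-V/def2-TZVP//B3LYP-D3(BJ)/def2-SVP in the gas phase.

Zero-point energy is the vibrational energy that a molecule keeps even in its ground vibrational state, so that it belongs to every stationary point on the surface. With this term included, going from electronic energy to electronic energy with zero-point energy at B3LYP-D3(BJ)/def2-SVP in the gas phase raises the barrier, counted from the separated molecules, by 1.5 kcal/mol. The saddle point then stands at a 2.1 kcal/mol barrier in electronic energy with zero-point energy above the separated molecules at ωB97M-V/def2-TZVP//B3LYP-D3(BJ)/def2-SVP in the gas phase. As for the thermal correction that comes next, going from electronic energy to enthalpy at B3LYP-D3(BJ)/def2-SVP in the gas phase moves the barrier, counted from the separated molecules, by 1.0 kcal/mol, which counts as about the same. The corresponding value is a 1.6 kcal/mol barrier in enthalpy above the separated molecules at ωB97M-V/def2-TZVP//B3LYP-D3(BJ)/def2-SVP in the gas phase.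

The step to free energy is the next in the series: going from electronic energy to free energy (harmonic, 1 atm) at B3LYP-D3(BJ)/def2-SVP in the gas phase raises the barrier, counted from the separated molecules, by 12.5 kcal/mol. The computed result is a 13.1 kcal/mol barrier in free energy (harmonic, 1 atm) above the separated molecules at ωB97M-V/def2-TZVP//B3LYP-D3(BJ)/def2-SVP in the gas phase. Two further choices remain within the free energy itself. One concerns the low modes, where the alternative treatment leads to a 13.6 kcal/mol barrier in free energy (low modes after Grimme, 1 atm) above the separated molecules at ωB97M-V/def2-TZVP//B3LYP-D3(BJ)/def2-SVP in the gas phase. The other concerns the standard state. With the Grimme treatment kept and the standard state changed, the optimised structures yield an 11.7 kcal/mol barrier in free energy (low modes after Grimme, 1 M) above the separated molecules at ωB97M-V/def2-TZVP//B3LYP-D3(BJ)/def2-SVP in the gas phase. For the harmonic treatment, going from electronic energy to free energy (harmonic, 1 M) at B3LYP-D3(BJ)/def2-SVP in the gas phase raises the barrier, counted from the separated molecules, by 10.7 kcal/mol. Quoted in that form, the same saddle point corresponds to an 11.2 kcal/mol barrier in free energy (harmonic, 1 M) above the separated molecules at ωB97M-V/def2-TZVP//B3LYP-D3(BJ)/def2-SVP in the gas phase.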